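I begin with the groups in the drawing: `N#CC[N:1]=[N+:9]=[N-:2].C[C:7](C1CCC1)=[CH2:8]>>C[C@:7]1(C2CCC2)[N:2]=[N:9][N:1](CC#N)[CH2:8]1`. N1 carries the cyanomethyl group, with the cyano group at its far end. N9 is the middle nitrogen of the chain, and N2 is its terminal nitrogen. The drawing puts a formal plus charge on N9 and a formal minus charge on N2. C7 carries a methyl group and a cyclobutyl ring and has no hydrogen. C8 is a plain methylene end. Partner A is `N#CC[N:1]=[N+:9]=[N-:2]`, which bears N1, N2 and N9, and partner B is `[CH2:8]=[C:7](C)C1CCC1`, which bears C7 and C8.

The step drawn here, read from left to right, is a 1,3-dipolar cycloaddition of an azide to an alkene.

Now I take stock of what has to change. Two bonds form: N1-C8 and N2-C7. C8-C7 drops to a single bond, and so does N1-N9. The product ring holds five atoms. In the drawn product, C7 is bonded to N2, C8, the methyl group and the cyclobutyl ring.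

What comes next is the forecaster's reasoning, which saw only these structures. The forecaster reasoned that the cyanomethyl group would lower the acceptor orbital of the azide. It reasoned that the alkyl groups on C7 would raise the filled orbital of the alkene. The forecaster argued that the two groups on C7 would get in the way of N2. It thought that C8 would be easier to reach and would have the larger coefficient in that filled orbital. It expected N1-C8 to be the shorter and more developed bond at the saddle point, and it expected N2-C7 to be longer and to lag. It also guessed a length for each new bond and a value for the barrier.

Now the saddle point itself. The optimised structure has N1-C8 at 2.19 Å and N2-C7 at 2.18 Å at the transition state. The forecast of 2.15 Å for N1-C8 is 0.04 Å shorter than the calculated value and counts as a hit. Turning to the bond at C7, the forecast of 2.35 Å for N2-C7 is 0.17 Å longer than the calculated value. The same structure has a single imaginary frequency of 378i cm-1. At the other end I find N1-C8 at 1.46 Å at the product end of the path and N2-C7 at 1.50 Å.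

How far has each bond come? I need a convention for that. By bond order is meant the Wiberg bond order in the IAO basis, by charge the IAO charge, at B3LYP-D3(BJ)/def2-SVP. N1-C8 has made 32% of its change in bond order at the transition state, and N2-C7 has made 33% of its change in bond order. The bond order of N1-C8 at the transition state, 0.31, and that of N2-C7, 0.32, are about the same. As for the relative progress of the two new bonds, the blind forecast that N1-C8 would be further along than N2-C7 at the transition state stays open: the calculation does not settle it. Inside the two partners I find N1-N9 with a bond order of 1.39 at the transition state, C8-C7 with a bond order of 1.53 and N9-N2 with a bond order of 2.12. I place the saddle point on the path next: the saddle point is early. What does the path look like as a whole? Along the path the bonds change in one stage.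

Which partner gives electrons? Partner B has given up 0.10 e of charge at the transition state, and partner A has taken up 0.10 e of charge at the transition state.

Energies come next, and I fix the convention for them now. The level is ωB97M-V/def2-TZVP//B3LYP-D3(BJ)/def2-SVP in the gas phase, the energies are given in electronic energy with zero-point energy and a barrier is counted from the complex of the two partners, unless something else is named. What does it cost to bend each partner into shape? The electronic distortion energy of partner A at B3LYP-D3(BJ)/def2-SVP in the gas phase, 21.7 kcal/mol, is larger than that of partner B, 7.7 kcal/mol. Against that cost stands an electronic interaction energy of -17.1 kcal/mol between the two distorted partners at the transition state at B3LYP-D3(BJ)/def2-SVP in the gas phase.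

How high is the barrier? The calculation gives a barrier of 24.4 kcal/mol in electronic energy with zero-point energy above the complex of the two partners at ωB97M-V/def2-TZVP//B3LYP-D3(BJ)/def2-SVP in the gas phase. The blind forecast of 23.0 kcal/mol for the barrier in electronic energy with zero-point energy above the complex of the two partners at ωB97M-V/def2-TZVP//B3LYP-D3(BJ)/def2-SVP in the gas phase lies 1.4 kcal/mol under the calculated value and counts as a hit.

Where does the step end? The path closes with a -27.0 kcal/mol reaction energy in electronic energy with zero-point energy between the minima at the two ends of the path at ωB97M-V/def2-TZVP//B3LYP-D3(BJ)/def2-SVP in the gas phase.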